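On the left of this drawing, `CC(=O)Oc1ccc(/[N:8]=[CH:4]/[C:7](C)=[N+:3]=[N-:1])cc1>>CC(=O)Oc1ccc(-[n:8]2[cH:4][c:7](C)[n:3][n:1]2)cc1`, N8 carries a phenyl ring with an acetate ester at the para position, C4 carries one hydrogen, and C7 carries a methyl group and the diazo group, made up of N3 and N1. The drawing marks one new bond, N8-N1, between the imine nitrogen and the end of the diazo group. The product as drawn has a five-membered ring with three nitrogens and two carbons.

The step drawn here, read from left to right, is a ring closure of an alpha-diazoimine to a 1,2,3-triazole.

The forecaster reasoned that the diazo group is an energy-rich, strongly polarized unit. The forecaster argued that the two chain ends already carry complementary charge (not strictly so: N8 and N1 can pair as nucleophile and electrophile, but the main resonance forms put the positive charge on the inner N3) and that the chain only needs to reach the right shape about C4-C7. The closure should therefore cost less than a neutral closure of an all-carbon chain would. The forecaster expected a downhill step from losing the energy-rich diazo group and gaining an aromatic ring.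

How high is the climb? Unless something else is named, an energy here is an electronic energy at ωB97M-V/def2-TZVP on geometries from B3LYP-D3(BJ)/def2-SVP in the gas phase, and a barrier is counted from the minimum at the reactant end of the path. The calculation puts the climb at a 9.0 kcal/mol barrier in electronic energy above the minimum at the reactant end of the path at ωB97M-V/def2-TZVP//B3LYP-D3(BJ)/def2-SVP in the gas phase. The blind forecast of 17.0 kcal/mol for the barrier in electronic energy above the minimum at the reactant end of the path at ωB97M-V/def2-TZVP//B3LYP-D3(BJ)/def2-SVP in the gas phase came out 8.0 kcal/mol too high.

That figure is a bare electronic energy, and other kinds of energy can be quoted for the same saddle point. Zero-point energy is the vibrational energy a molecule keeps even at absolute zero. With that term in, the step has an 8.8 kcal/mol barrier in electronic energy with zero-point energy above the minimum at the reactant end of the path at ωB97M-V/def2-TZVP//B3LYP-D3(BJ)/def2-SVP in the gas phase. Enthalpy comes next, with an 8.1 kcal/mol barrier in enthalpy above the minimum at the reactant end of the path at ωB97M-V/def2-TZVP//B3LYP-D3(BJ)/def2-SVP in the gas phase. Free energy brings a 10.0 kcal/mol barrier in free energy (harmonic, 1 atm) above the minimum at the reactant end of the path at ωB97M-V/def2-TZVP//B3LYP-D3(BJ)/def2-SVP in the gas phase. Changing the treatment of the soft vibrations gives a 9.6 kcal/mol barrier in free energy (low modes after Grimme, 1 atm) above the minimum at the reactant end of the path at ωB97M-V/def2-TZVP//B3LYP-D3(BJ)/def2-SVP in the gas phase. Moving the standard state gives a 10.0 kcal/mol barrier in free energy (harmonic, 1 M) above the minimum at the reactant end of the path at ωB97M-V/def2-TZVP//B3LYP-D3(BJ)/def2-SVP in the gas phase and a 9.6 kcal/mol barrier in free energy (low modes after Grimme, 1 M) above the minimum at the reactant end of the path at ωB97M-V/def2-TZVP//B3LYP-D3(BJ)/def2-SVP in the gas phase.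

Now the method, with the structures left alone. Side by side, with the saddle point and the minima on both sides kept as optimised at B3LYP-D3(BJ)/def2-SVP, the barrier in electronic energy above the minimum at the reactant end of the path in the gas phase comes to 6.7 kcal/mol at B3LYP-D3(BJ)/def2-SVP, 8.0 kcal/mol at B3LYP-D3(BJ)/def2-TZVP, 6.9 kcal/mol at PBE0-D3(BJ)/def2-SVP, 9.5 kcal/mol at ωB97X-D/def2-TZVP and 9.0 kcal/mol at ωB97M-V/def2-TZVP. Taken one at a time, in electronic energy in the gas phase, the change from B3LYP-D3(BJ)/def2-SVP to B3LYP-D3(BJ)/def2-TZVP//B3LYP-D3(BJ)/def2-SVP raises the barrier, counted from the minimum at the reactant end of the path, by 1.3 kcal/mol. Likewise, in electronic energy in the gas phase, the change from B3LYP-D3(BJ)/def2-SVP to PBE0-D3(BJ)/def2-SVP//B3LYP-D3(BJ)/def2-SVP moves the barrier, counted from the minimum at the reactant end of the path, by 0.2 kcal/mol, which counts as about the same. The third comparison is this one: in electronic energy in the gas phase, the change from B3LYP-D3(BJ)/def2-SVP to ωB97X-D/def2-TZVP//B3LYP-D3(BJ)/def2-SVP raises the barrier, counted from the minimum at the reactant end of the path, by 2.8 kcal/mol.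

Solvent comes last, through continuum models. Going from the gas phase to a conductor-like polarizable continuum model of acetonitrile at B3LYP-D3(BJ)/def2-SVP, in electronic energy, moves the barrier, counted from the minimum at the reactant end of the path, by 0.8 kcal/mol, which counts as about the same. With the other model, going from the gas phase to the SMD (solvation model based on density) continuum model of acetonitrile at B3LYP-D3(BJ)/def2-SVP, in electronic energy, moves the barrier, counted from the minimum at the reactant end of the path, by 0.2 kcal/mol, which counts as about the same. For the second solvent, going from the gas phase to a conductor-like polarizable continuum model of toluene at B3LYP-D3(BJ)/def2-SVP, in electronic energy, moves the barrier, counted from the minimum at the reactant end of the path, by 0.5 kcal/mol, which counts as about the same. The other model there behaves like this: going from the gas phase to the SMD (solvation model based on density) continuum model of toluene at B3LYP-D3(BJ)/def2-SVP, in electronic energy, moves the barrier, counted from the minimum at the reactant end of the path, by 0.2 kcal/mol, which counts as about the same.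

Where does the step lead? The ring closure has a -21.0 kcal/mol reaction energy in electronic energy between the minima at the two ends of the path at B3LYP-D3(BJ)/def2-SVP in the gas phase. The step shows a -25.3 kcal/mol reaction energy in electronic energy between the minima at the two ends of the path at ωB97M-V/def2-TZVP//B3LYP-D3(BJ)/def2-SVP in the gas phase. The blind forecast of -46.0 kcal/mol for the reaction energy in electronic energy between the minima at the two ends of the path at ωB97M-V/def2-TZVP//B3LYP-D3(BJ)/def2-SVP in the gas phase came out 20.7 kcal/mol too low.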